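The forecaster thought first of an insertion in which the three changing bonds shift at once around a small ring. I put the structures next to that thought before I go on.

The ketene is `[O:3]=[C:8]=[CH2:7]`. Its partner is `CN(C)[C:9](=O)[NH:6]N`. The product is `CN(C)[C:9](=O)[CH2:7][C:8](=[O:3])[NH:6]N`. I read the labels. In the reactant N6 is bonded to C9, the carbonyl carbon that bears the dimethylamino group. In the product C7 stands between C9 and C8. Three bonds are at stake. C7-C9 forms. N6-C8 forms. N6-C9 breaks. The four reacting atoms N6, C8, C7 and C9 make a ring of four atoms at the transition state. That much I can read from the drawings.

Now the reasoning behind the guesses. The forecaster reasoned that N6 has a lone pair and a neighbouring amino group, so that it should be the nucleophile toward C8. The forecaster judged C9 to be a poor acceptor for C7, because it thought the dimethylamino group feeds electron density into the carbonyl. It reasoned that N6-C9 has some double-bond character and should resist stretching. A four-centre arrangement was expected to give poor overlap as well. The forecaster concluded that all of this should raise the barrier, although it expected the step to release energy.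

For the geometry, the forecaster expected C7-C9 to be still long at the saddle point. It expected N6-C9 to be stretched beyond its resting value but not yet severed. The forecaster argued that making and breaking are intertwined, and it thought the energy release would be moderate beside the barrier. On those two reasons it guessed a central transition state.

Now I turn to the calculation, geometry first. The saddle point shows 2.08 Å for C7-C9 and 1.54 Å for N6-C8 and 1.78 Å for N6-C9 at the transition state. On the two bonds at nitrogen: N6-C9 at the transition state, 1.78 Å, is longer than N6-C8, 1.54 Å.

How far has each bond changed? I need a definition: the charges are IAO charges and the bond orders are of Wiberg's kind, in the IAO basis, at B3LYP-D3(BJ)/def2-SVP on the data set's geometries. On the new carbon-carbon bond: C7-C9 has made 45% of its change in bond order at the transition state. On the new bond at nitrogen: N6-C8 has made 65% of its change in bond order. On the breaking bond: N6-C9 has made 52% of its change in bond order. As an average: the three forming and breaking bonds have made 54% of their change in bond order on average. The ketene's own bonds appear as C7-C8 with a bond order of 1.22 and C8-O3 with a bond order of 1.77. For the charges the calculation gives C7 with a charge of -0.49 e and C9 with a charge of 0.45 e.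

Next the energies. I fix the convention: the level is B3LYP-D3/TZVP in the gas phase and the energies are given in electronic energy, unless something else is named; a barrier is counted from the separate reactants, each as the data set optimised it on its own. The energies are the RGD1 data set's own, at B3LYP-D3/TZVP; the set assigned the saddle point to this reaction with a trained classifier and reports no path followed from it at a DFT level; bond orders and charges are ours, at B3LYP-D3(BJ)/def2-SVP on the data set's geometries. The calculation gives a barrier of 36.0 kcal/mol in electronic energy at B3LYP-D3/TZVP in the gas phase (above the separate reactants, each as the data set optimised it on its own). For the whole step it gives a -33.6 kcal/mol reaction energy in electronic energy at B3LYP-D3/TZVP in the gas phase (between the molecules of the two sides, each as the data set optimised it on its own). For the way back it gives a 69.6 kcal/mol reverse barrier in electronic energy at B3LYP-D3/TZVP in the gas phase (above the product as the data set optimised it on its own).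

Now I go item by item. On the barrier: the blind forecast of 38.0 kcal/mol for the barrier in electronic energy at B3LYP-D3/TZVP in the gas phase (above the separate reactants, each as the data set optimised it on its own) lies 2.0 kcal/mol over the calculated value and counts as a hit. On the new carbon-carbon contact: the blind forecast of 2.12 Å for C7-C9 at the transition state is 0.04 Å longer than the calculated value and counts as a hit. On the breaking bond: the forecast of 1.74 Å for N6-C9 is 0.04 Å shorter than the calculated value and counts as a hit. On the position of the transition state: the blind forecast that the transition state would be central holds: this is a central transition state.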